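`CO[C:2]([O:3][CH2:7][C:9](F)=[CH2:6])=[CH2:4]`

Let us put the bond changes on the board. C4-C6 forms, and O3-C7 breaks. Around those two events the double bonds move over: C2-O3 rises to a double bond, C7-C9 rises to a double bond, C4-C2 drops to a single bond, and C9-C6 drops to a single bond.

Here is the starting material with its labels, `CO[C:2]([O:3][CH2:7][C:9](F)=[CH2:6])=[CH2:4]`. We read it from left to right. C2 carries a methoxy group, the terminal methylene C4, and the oxygen O3. O3 is joined to the methylene C7, C7 to C9, and C9 holds the fluorine and the terminal methylene C6. So the chain C4, C2, O3, C7, C9, C6 has a methylene carbon at each end, and those are the two atoms that must meet. The product is `CO[C:2](=[O:3])[CH2:4][CH2:6][C:9](F)=[CH2:7]`: a methyl ester whose carbonyl carbon is C2, with C4 and C6 now adjacent methylenes, and with the fluorine still on C9 next to the new terminal methylene C7.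

At the saddle point the reacting atoms form a ring of six atoms, and the calculation describes its shape as a chair. The geometries we use, saddle point and minima alike, are optimised at B3LYP-D3(BJ)/def2-SVP in the gas phase.

Now the questions we want on the board. How high is the barrier at the level that gave the geometries? What do the other levels make of the same step? And how many kilocalories lie between one answer and another?

We fix our convention once: what follows is electronic energy at B3LYP-D3(BJ)/def2-SVP in the gas phase wherever nothing else is named, with each barrier counted from the reactant at its lowest located minimum.

With that settled, we walk through the levels by name, and on the geometries optimised at B3LYP-D3(BJ)/def2-SVP, the saddle point's and those of the minima on both sides, the barrier in electronic energy above the reactant at its lowest located minimum in the gas phase comes to 22.6 kcal/mol at B3LYP-D3(BJ)/def2-SVP, 27.1 kcal/mol at ωB97M-V/def2-TZVP, 26.0 kcal/mol at ωB97X-D/6-311+G(d,p) and 28.9 kcal/mol at ωB97X-D/def2-SVP.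

The reaction energy gets its own line. At the geometry's own level we have a reaction energy of -37.6 kcal/mol in electronic energy between the separate, relaxed molecules of the two sides at B3LYP-D3(BJ)/def2-SVP in the gas phase. Next on the board comes a reaction energy of -38.4 kcal/mol in electronic energy between the separate, relaxed molecules of the two sides at ωB97M-V/def2-TZVP//B3LYP-D3(BJ)/def2-SVP in the gas phase. Then we write a reaction energy of -40.6 kcal/mol in electronic energy between the separate, relaxed molecules of the two sides at ωB97X-D/6-311+G(d,p)//B3LYP-D3(BJ)/def2-SVP in the gas phase. The remaining entry is a reaction energy of -39.5 kcal/mol in electronic energy between the separate, relaxed molecules of the two sides at ωB97X-D/def2-SVP//B3LYP-D3(BJ)/def2-SVP in the gas phase.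

Now the shifts in the barrier, each against the geometry's own level, in the same order of names. In electronic energy in the gas phase, the change from B3LYP-D3(BJ)/def2-SVP to ωB97M-V/def2-TZVP//B3LYP-D3(BJ)/def2-SVP raises the barrier, counted from the reactant at its lowest located minimum, by 4.5 kcal/mol. In electronic energy in the gas phase, the change from B3LYP-D3(BJ)/def2-SVP to ωB97X-D/6-311+G(d,p)//B3LYP-D3(BJ)/def2-SVP raises the barrier, counted from the reactant at its lowest located minimum, by 3.4 kcal/mol. In electronic energy in the gas phase, the change from B3LYP-D3(BJ)/def2-SVP to ωB97X-D/def2-SVP//B3LYP-D3(BJ)/def2-SVP raises the barrier, counted from the reactant at its lowest located minimum, by 6.3 kcal/mol.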